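The methyl member: `CC1(C)C[C@@H:4]2[CH:8]=[N:5][C@H:6]1[N:3]=[N:2]2>>CC1(C)C[CH:4]=[CH:8][N:5]=[CH:6]1.[N:2]#[N:3]`

The methylthio member: `CS[C@]1(C)C[C@@H:4]2[CH:8]=[N:5][C@H:6]1[N:3]=[N:2]2>>CS[C@]1(C)C[CH:4]=[CH:8][N:5]=[CH:6]1.[N:2]#[N:3]`

Taken from left to right as drawn, each of the two reactions is a retro-Diels-Alder loss of dinitrogen from the bridged adduct of an azine and an alkene or allene.

The single change between the two structures sits on one ring carbon: where the methyl member carries two methyl groups, the methylthio member carries one methyl group and one methylthio group. On the left-hand side of each reaction stands one bridged molecule. Its bridgehead carbons, C4 and C6, are joined by three bridges: N2-N3, C8-N5, and a pair of carbons made up of a methylene carbon and the substituted carbon. On the right-hand side stand two molecules, dinitrogen and a six-membered ring holding one nitrogen. In both reactions, C4-N2 breaks and N3-C6 breaks. C4-C8 rises to a double bond, C6-N5 rises to a double bond, N5-C8 drops to a single bond, and N2-N3 rises to a triple bond. The substituted carbon is bonded to C6 and to the methylene carbon on both sides, and the methylene carbon is bonded to C4. The methylthio group therefore stands on a carbon next to C6, with the methylene carbon between that carbon and C4.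

A reaction energy is, for both members, the difference between the separate, relaxed molecules of the two sides, left-hand side subtracted from right-hand side; a difference of 1.0 kcal/mol or less is too close to call; above that, the lower reaction energy is the more negative or less positive one; reactants and products keep the structures optimised at B3LYP-D3(BJ)/def2-SVP, where their harmonic frequencies are computed as well; the level B3LYP-D3(BJ)/def2-SVP and the gas phase are common to the four reaction energies; the zero-point-corrected energy of a molecule is its electronic energy together with what its harmonic vibrations hold at absolute zero.

Taken in electronic energy, the reaction energy is -30.3 kcal/mol in the methyl member's case and -33.6 kcal/mol in the methylthio member's: the methylthio member is lower in reaction energy by 3.3 kcal/mol.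

The methyl member's reaction energy in the zero-point-corrected energy amounts to -34.8 kcal/mol, the methylthio member's to -37.8 kcal/mol; the methylthio member's reaction energy is the lower of the two, by 3.0 kcal/mol.

Run the methylthio member's reaction forwards and the methyl member's backwards, on paper: the energy of that exchange is the methylthio member's reaction energy less the methyl member's.

The step from electronic energy to the zero-point-corrected energy changes the reaction energy of the methyl member by -4.5 kcal/mol and that of the methylthio member by -4.2 kcal/mol; the difference was -3.3 kcal/mol and becomes -3.0 kcal/mol: a change of 0.3 kcal/mol.

Within the class (416 counted pairs from 385 reactions), 0.1 kcal/mol is the median size of a difference's change, 4.1 kcal/mol that of a reaction energy's shift; in eight pairs out of ten the change is 0.2 kcal/mol or less; for the 191 pairs that can be ranked in electronic energy, the ranking in the zero-point-corrected energy is the same in 183, reversed in none and too close to call in 8; this pair is one of the pairs counted for the class.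

On a further pair from this class, the difference in electronic energy is kept as the estimate in the zero-point-corrected energy, with 0.2 kcal/mol either way covering eight cases out of ten; the lower member stays the lower in 183 of 191 pairs that can be ranked; one reaction energy alone shifts by 4.1 kcal/mol in the median, at least double the 0.1 kcal/mol of a difference; agreement between the two settings is counted; the accuracy of the harmonic treatment is a separate matter.

This pair: a change of 0.3 kcal/mol in the difference, outside the 0.2 kcal/mol that covers eight pairs in ten; the methylthio member stays the lower member, in electronic energy and in the zero-point-corrected energy.

How often such an estimate holds was counted on some computed cases of the class; for further cases it may hold less often.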